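`Fc1ccccc1/[CH:3]=[CH:1]/[CH2:2][O:4][C:5](C(F)(F)F)=[NH:8]`

Read as drawn, the substrate places a benzene ring on C3, with a fluorine on the ring carbon next to the point of attachment. C3 is doubly bonded to C1, and C1 leads to the methylene end C2. C2 carries O4, which joins the imidate carbon C5, and C5 bears a trifluoromethyl group and the doubly bonded N8. The step in full is `Fc1ccccc1/[CH:3]=[CH:1]/[CH2:2][O:4][C:5](C(F)(F)F)=[NH:8]>>Fc1ccccc1[C@H:3]([NH:8][C:5](C(F)(F)F)=[O:4])[CH:1]=[CH2:2]`.

As drawn, from left to right, this step is a [3,3]-sigmatropic rearrangement of an allylic imidate to an amide (the Overman type).

The new bond N8-C3 forms and O4-C2 breaks. C1-C3 drops to a single bond and C2-C1 rises to a double bond. C5-O4 rises to a double bond, while N8-C5 drops to a single bond. At the transition state the reacting atoms form a ring of six atoms, in the chair shape.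

From the structures one would expect the intrinsic cost of this bond reorganization to set the barrier. The forecaster reasoned that the trifluoromethyl group on C5 should help somewhat, making N8 a good partner for C3 and O4 a good leaving end from C2. The forecaster expected the aryl group on C3 to work against the step through lost conjugation with the ring. That group should also stabilize partial positive character at C3 during the lengthening of the carbon-oxygen bond. The ring fluorine was thought to be too remote to change the electronics much. The forecaster reasoned that the exchange of a carbon-nitrogen double bond and a carbon-oxygen single bond for a carbon-oxygen double bond and a carbon-nitrogen single bond should release energy. The loss of conjugation with the ring should temper that release.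

For the figures that follow, unless something else is named, barriers are counted from the reactant at its lowest located minimum and given in electronic energy, in the gas phase, at ωB97M-V/def2-TZVP//B3LYP-D3(BJ)/def2-SVP. The calculation finds a 36.0 kcal/mol barrier above the reactant at its lowest located minimum, in electronic energy at ωB97M-V/def2-TZVP//B3LYP-D3(BJ)/def2-SVP in the gas phase. The blind forecast of 28.0 kcal/mol for the barrier in electronic energy above the reactant at its lowest located minimum at ωB97M-V/def2-TZVP//B3LYP-D3(BJ)/def2-SVP in the gas phase came out 8.0 kcal/mol too low.

That figure is one way of quoting the saddle point, and the kind of energy can be varied step by step. Zero-point energy comes in with a 34.6 kcal/mol barrier above the reactant at its lowest located minimum, in electronic energy with zero-point energy at ωB97M-V/def2-TZVP//B3LYP-D3(BJ)/def2-SVP in the gas phase. Enthalpy brings a 34.3 kcal/mol barrier above the reactant at its lowest located minimum, in enthalpy at ωB97M-V/def2-TZVP//B3LYP-D3(BJ)/def2-SVP in the gas phase.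

The free energy of activation is the free energy of the saddle point minus that of the starting minimum, with the thermal and entropy terms included. Here the harmonic treatment brings a 36.2 kcal/mol barrier above the reactant at its lowest located minimum, in free energy (harmonic, 1 atm) at ωB97M-V/def2-TZVP//B3LYP-D3(BJ)/def2-SVP in the gas phase. At B3LYP-D3(BJ)/def2-SVP in the gas phase, free energy (harmonic, 1 atm) in place of electronic energy moves the barrier, counted from the reactant at its lowest located minimum, by 0.2 kcal/mol: the two values count as about the same. The other standard state has a 36.2 kcal/mol barrier above the reactant at its lowest located minimum, in free energy (harmonic, 1 M) at ωB97M-V/def2-TZVP//B3LYP-D3(BJ)/def2-SVP in the gas phase. Treating the low modes separately brings a 35.7 kcal/mol barrier above the reactant at its lowest located minimum, in free energy (low modes after Grimme, 1 atm) at ωB97M-V/def2-TZVP//B3LYP-D3(BJ)/def2-SVP in the gas phase. With that treatment, the other standard state has a 35.7 kcal/mol barrier above the reactant at its lowest located minimum, in free energy (low modes after Grimme, 1 M) at ωB97M-V/def2-TZVP//B3LYP-D3(BJ)/def2-SVP in the gas phase.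

The zero of the count is a further choice. The path reaches a minimum of its own at the reactant end, and from there the saddle point stands at a 28.1 kcal/mol barrier above the minimum at the reactant end of the path, in electronic energy at ωB97M-V/def2-TZVP//B3LYP-D3(BJ)/def2-SVP in the gas phase.

The step ends in the amide `C=C[C@@H](NC(=O)C(F)(F)F)c1ccccc1F`. The path has a reaction energy that comes to -20.3 kcal/mol between the minima at the two ends of the path, in electronic energy at ωB97M-V/def2-TZVP//B3LYP-D3(BJ)/def2-SVP in the gas phase. The geometry level has a reaction energy that comes to -20.1 kcal/mol between the minima at the two ends of the path, in electronic energy at B3LYP-D3(BJ)/def2-SVP in the gas phase. The step has a reaction energy that comes to -14.0 kcal/mol between the reactant and the product, each at its lowest located minimum, in electronic energy at ωB97M-V/def2-TZVP//B3LYP-D3(BJ)/def2-SVP in the gas phase. The blind forecast of -14.0 kcal/mol for the reaction energy in electronic energy between the reactant and the product, each at its lowest located minimum at ωB97M-V/def2-TZVP//B3LYP-D3(BJ)/def2-SVP in the gas phase came out exactly right, which counts as a hit.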